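Look at the groups on the reacting atoms: in `C[n:9]1[n:6][n:3][c:2](-c2ccc(C3CC3)o2)[n:8]1>>C[N-:9][N+:8]#[C:2]c1ccc(C2CC2)o1.[N:6]#[N:3]`, a methyl group sits on N9, and C2 carries a furan ring, joined through a furan carbon next to the ring oxygen, with a cyclopropyl group on the other carbon next to that oxygen. As drawn, from left to right, this step is a loss of dinitrogen from a 2-substituted tetrazole to a nitrile imine. What is the molecule on the left? It is a tetrazole, a ring of five atoms: one carbon and four nitrogens. Going round it, you meet N9, N6, N3, C2 and N8, and N8 is bonded to N9. What stands on the right? Two molecules: dinitrogen, `[N:6]#[N:3]`, made of N6 and N3, and the nitrile imine `C[N-:9][N+:8]#[C:2]c1ccc(C2CC2)o1`, with the chain C2, N8, N9. Which bonds are gone? Two: C2-N3 and N9-N6 break. Which bonds are new? None of the bonds on the right joins a new pair of atoms. How are the other ring bonds drawn on the right? N6-N3 is a triple bond; C2-N8 is a triple bond too, with a formal plus charge on N8; N8-N9 is a single bond, with a formal minus charge on N9, the atom that carries the methyl group. The two levels differ in how the energy is computed, not in the structures: the geometries are those of B3LYP-D3(BJ)/def2-SVP; by reaction energy is meant the difference between the separate, relaxed molecules of the two sides; electronic energies in the gas phase are used throughout. This step's reaction energy is 23.8 kcal/mol at B3LYP-D3(BJ)/def2-SVP and 16.6 kcal/mol at B3LYP-D3(BJ)/def2-TZVP; the shift is -7.2 kcal/mol. In this class, with 274 steps counted, shifts run from -7.6 kcal/mol to -6.4 kcal/mol in eight cases of ten, with a median of -7.1 kcal/mol; this step is among those counted and lies inside that span. Given a further step of the class, the estimate of the reaction energy at B3LYP-D3(BJ)/def2-TZVP is the value at B3LYP-D3(BJ)/def2-SVP less 7.1 kcal/mol, with a margin of 0.7 kcal/mol, as far as that span reaches from the median; that margin is on the change of level alone. Applied to this step, the rule turns 23.8 kcal/mol into 16.7 kcal/mol (less 7.1 kcal/mol), where B3LYP-D3(BJ)/def2-TZVP gives 16.6 kcal/mol, a gap of 0.1 kcal/mol, inside the margin.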